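Start with the drawing. In the azide `CS(=O)(=O)[N:8]=[N+:7]=[N-:4]` the methanesulfonyl group sits on N8, N7 is the central nitrogen with the formal plus charge, and N4 is the bare end with the formal minus charge. In the alkyne `c1ccc([C:6]#[CH:3])nc1` the pyridine ring sits on C6, joined through the ring carbon next to the ring nitrogen, while C3 is the alkyne end and carries only its hydrogen.

The whole step as drawn: `CS(=O)(=O)[N:8]=[N+:7]=[N-:4].c1ccc([C:6]#[CH:3])nc1>>CS(=O)(=O)[n:8]1[n:7][n:4][cH:3][c:6]1-c1ccccn1`.

As drawn, from left to right, this step is a 1,3-dipolar cycloaddition of an azide to an alkyne.

Two bonds form, N8-C6 and N4-C3. So the sulfonyl-bearing nitrogen ends up bonded to the carbon with the pyridine ring, and the hydrogen-bearing carbon ends up bonded to the bare azide end. The product `CS(=O)(=O)n1nncc1-c1ccccn1` holds a five-membered ring of three nitrogens and two carbons, with the sulfonyl group and the pyridine ring on neighbouring ring atoms.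

Now the thing I keep mixing up: this is one saddle point, yet "the barrier" can be quoted as several numbers. How high is it above the separated molecules? How high above the complex of the two partners? How far does the number move when the geometries stay and the level changes? And how far with a continuum solvent around it?

Convention for these notes, so I can't confuse myself later: what follows is electronic energy at ωB97M-V/def2-TZVP on geometries from B3LYP-D3(BJ)/def2-SVP in the gas phase, with each barrier counted from the separated molecules, wherever nothing else is named.

For this saddle point the calculation has a barrier of 17.5 kcal/mol in electronic energy above the separated molecules at ωB97M-V/def2-TZVP//B3LYP-D3(BJ)/def2-SVP in the gas phase.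

The reactant end of the path is a second starting point, the complex. Counted from there, the same saddle point has a barrier of 25.0 kcal/mol in electronic energy above the complex of the two partners at ωB97M-V/def2-TZVP//B3LYP-D3(BJ)/def2-SVP in the gas phase.

How far apart do the two zeros lie at the level of the geometries?

Counted from the complex of the two partners the barrier in electronic energy at B3LYP-D3(BJ)/def2-SVP in the gas phase is 11.3 kcal/mol higher than counted from the separated molecules. The depth of the complex is no sharp number here: in a double-zeta basis close partners borrow each other's basis functions, and that lowers both the complex and the transition state by a few kcal/mol against the separated molecules.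

Next question: keep the geometries and swap the method.

Keeping the structures of the saddle point and of the minima on both sides as B3LYP-D3(BJ)/def2-SVP gave them, the barrier in electronic energy above the separated molecules in the gas phase is 9.5 kcal/mol at B3LYP-D3(BJ)/def2-SVP, 16.5 kcal/mol at M06-2X/6-311+G(d,p), 9.8 kcal/mol at PBE0-D3(BJ)/def2-SVP and 17.5 kcal/mol at ωB97M-V/def2-TZVP.

Set against the level of the geometries, from B3LYP-D3(BJ)/def2-SVP to M06-2X/6-311+G(d,p)//B3LYP-D3(BJ)/def2-SVP the barrier, counted from the separated molecules, rises by 7.0 kcal/mol; both barriers are in electronic energy in the gas phase.

Against that same reference, from B3LYP-D3(BJ)/def2-SVP to PBE0-D3(BJ)/def2-SVP//B3LYP-D3(BJ)/def2-SVP the barrier, counted from the separated molecules, moves by 0.3 kcal/mol: the two values count as about the same; both barriers are in electronic energy in the gas phase.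

Solvent comes last, with two solvents and two models for each.

The barrier, counted from the separated molecules, rises by 3.8 kcal/mol on the way from the gas phase into a conductor-like polarizable continuum model of acetonitrile, at B3LYP-D3(BJ)/def2-SVP, in electronic energy.

With the other model of that solvent, the barrier, counted from the separated molecules, rises by 2.6 kcal/mol on the way from the gas phase into the SMD (solvation model based on density) continuum model of acetonitrile, at B3LYP-D3(BJ)/def2-SVP, in electronic energy.

Switching solvent, the barrier, counted from the separated molecules, rises by 2.1 kcal/mol on the way from the gas phase into a conductor-like polarizable continuum model of toluene, at B3LYP-D3(BJ)/def2-SVP, in electronic energy.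

And in the remaining model, the barrier, counted from the separated molecules, moves by 0.7 kcal/mol on the way from the gas phase into the SMD (solvation model based on density) continuum model of toluene, at B3LYP-D3(BJ)/def2-SVP, in electronic energy: the two values count as about the same.

Then, where the step leads once the ring is closed.

The path has a reaction energy that comes to -58.9 kcal/mol in electronic energy between the minima at the two ends of the path at ωB97M-V/def2-TZVP//B3LYP-D3(BJ)/def2-SVP in the gas phase.

It also has a reaction energy that comes to -58.6 kcal/mol in electronic energy between the minima at the two ends of the path at B3LYP-D3(BJ)/def2-SVP in the gas phase.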